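Look at `[H]/[O+]=[C-:6]/[N:8](C)[C:1]#C` and ask what you would make of it with no computer at hand. The forecaster thought at once of a carbene centre at C6, bearing a hydroxy group on one side and the amino nitrogen N8 on the other. The forecaster reasoned that lone pairs on both neighbours would feed the empty orbital on C6, so that any rearrangement using up the carbene lone pair should cost real energy.

What has to happen? The ethynyl group sits on N8 through C1, and in the product `C#[C:1]/[C:6](O)=[N:8]/C` it sits on C6. So C6-C1 forms and N8-C1 breaks, and the three reacting atoms make a ring of three atoms at the transition state.

How high would the climb be? The forecaster argued that an alkynyl group should migrate readily, because its in-plane pi system could overlap with the departing nitrogen and the receiving carbon at once. Against that, the forecaster reasoned that the lone pair on N8 would have to be partly withdrawn from C6 to let C1 go, and that the migrating carbon should cling tightly to nitrogen. Weighing the two, the forecaster expected a barrier between easy and prohibitive.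

And the geometry? The forecaster pictured a bridged arrangement in which the old bond would be stretched but still present, and expected the new bond to be the longer of the two. The forecaster judged that loss and gain of bond order should be roughly balanced there, and so guessed a central transition state.

Now to the calculation, geometry before energy. Start with the new bond: the optimised saddle point has C6-C1 at 1.54 Å at the transition state, against C6-C1 at 1.44 Å at the product end of the path. On this distance, the blind forecast of 2.05 Å for C6-C1 at the transition state came out 0.51 Å too long. Turn next to the bond that the ethynyl group is leaving. It starts as N8-C1 at 1.36 Å at the reactant end of the path, and the saddle point shows N8-C1 at 1.55 Å at the transition state. The forecast of 1.75 Å for N8-C1 came out 0.20 Å too long.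

How high is the saddle point? A word on conventions for you to note: the level is ωB97M-V/def2-TZVP//B3LYP-D3(BJ)/def2-SVP in the gas phase and the energies are given in electronic energy, unless something else is named; a barrier is counted from the minimum at the reactant end of the path. For the shift of the ethynyl group the calculation finds a barrier in electronic energy above the minimum at the reactant end of the path at ωB97M-V/def2-TZVP//B3LYP-D3(BJ)/def2-SVP in the gas phase that comes to 45.9 kcal/mol. As for that height, the blind forecast of 33.0 kcal/mol for the barrier in electronic energy above the minimum at the reactant end of the path at ωB97M-V/def2-TZVP//B3LYP-D3(BJ)/def2-SVP in the gas phase came out 12.9 kcal/mol too low.

How far have the two bonds come at the top? You need one more convention: bond orders are Wiberg bond orders in the IAO basis and charges are IAO charges, at B3LYP-D3(BJ)/def2-SVP. In these terms C6-C1 stands at 75% of its change in bond order at the transition state, while N8-C1 stands at 39% of its change in bond order. So loss and gain of bond order are less balanced than the forecaster guessed, with the gain running ahead. You can also put the pair in one figure: on average the two forming and breaking bonds stand at 57% of their change in bond order. Where does that place the saddle point along the path? Here the blind forecast that the transition state would be central holds: this is a central transition state.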